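The alcohol `Brc1ccc([CH2:8][OH:6])cc1` carries its oxygen O6 on the carbon C8, and C8 is joined to a benzene ring with a bromine para to it. The imine `C1CC1[N:9]=[CH2:2]` has a cyclopropyl group, a three-membered ring, on N9, and N9 is double-bonded to the methylene end C2. Which hydrogens move, and where do they go?

Drawn as a whole, the step is `Brc1ccc([CH2:8][OH:6])cc1.C1CC1[N:9]=[CH2:2]>>Brc1ccc([CH:8]=[O:6])cc1.C1CC1[NH:9][CH3:2]`. The step drawn here, read from left to right, is an uncatalysed transfer of two hydrogens from an alcohol to an imine. H6 leaves O6 for N9, and H8 leaves C8 for C2. The bonds O6-H6 and H8-C8 break, while H6-N9 and H8-C2 form. C8-O6 rises to a double bond, and C2-N9 drops to a single bond.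

At which level was this step located? The saddle point and the minima on both sides were optimised at B3LYP-D3(BJ)/def2-SVP, and every other level here is a single point on those geometries. What does each of those levels do to the barrier, and how high does the barrier stand at each? The level is B3LYP-D3(BJ)/def2-SVP in the gas phase, the energies are given in electronic energy and a barrier is counted from the separated molecules, unless something else is named.

What happens between the two levels that share a basis set? At B3LYP-D3(BJ)/def2-SVP, in electronic energy, the D3(BJ) dispersion term lowers the barrier, counted from the separated molecules, by 6.4 kcal/mol.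

What of the three remaining levels, taken one at a time? In turn, from B3LYP-D3(BJ)/def2-SVP to M06-2X/def2-TZVP//B3LYP-D3(BJ)/def2-SVP the barrier, counted from the separated molecules, rises by 10.7 kcal/mol; both barriers are in electronic energy in the gas phase. Next, from B3LYP-D3(BJ)/def2-SVP to PBE0-D3(BJ)/def2-TZVP//B3LYP-D3(BJ)/def2-SVP the barrier, counted from the separated molecules, rises by 2.3 kcal/mol; both barriers are in electronic energy in the gas phase. Then, from B3LYP-D3(BJ)/def2-SVP to ωB97X-D/def2-TZVP//B3LYP-D3(BJ)/def2-SVP the barrier, counted from the separated molecules, rises by 8.4 kcal/mol; both barriers are in electronic energy in the gas phase.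

How high, then, is the barrier at each level? The barrier in electronic energy above the separated molecules in the gas phase, always with the saddle point and the minima on both sides as optimised at B3LYP-D3(BJ)/def2-SVP, comes to 17.1 kcal/mol at B3LYP-D3(BJ)/def2-SVP, 23.5 kcal/mol at B3LYP/def2-SVP, 27.8 kcal/mol at M06-2X/def2-TZVP, 19.4 kcal/mol at PBE0-D3(BJ)/def2-TZVP and 25.5 kcal/mol at ωB97X-D/def2-TZVP.

And what of the energy of the whole step, from the separate molecules on the left to those on the right? For this overall change, the calculation finds a reaction energy of -12.1 kcal/mol in electronic energy between the separate, relaxed molecules of the two sides at B3LYP-D3(BJ)/def2-SVP in the gas phase. Next stands a reaction energy of -12.0 kcal/mol in electronic energy between the separate, relaxed molecules of the two sides at B3LYP/def2-SVP//B3LYP-D3(BJ)/def2-SVP in the gas phase. Then come a reaction energy of -8.6 kcal/mol in electronic energy between the separate, relaxed molecules of the two sides at M06-2X/def2-TZVP//B3LYP-D3(BJ)/def2-SVP in the gas phase and a reaction energy of -10.6 kcal/mol in electronic energy between the separate, relaxed molecules of the two sides at PBE0-D3(BJ)/def2-TZVP//B3LYP-D3(BJ)/def2-SVP in the gas phase. The series closes with a reaction energy of -11.1 kcal/mol in electronic energy between the separate, relaxed molecules of the two sides at ωB97X-D/def2-TZVP//B3LYP-D3(BJ)/def2-SVP in the gas phase.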